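A: The forecaster's first thought on seeing `O=[C:6]=[N:5]C[N:3]=[C:8](O)O` and `O=[C:6]1[N:5]2C[N:3]2[C:8]1(O)O` was that the isocyanate end and the imine end would have to come together across their one-carbon link. C8-C6 forms and N3-N5 forms. In the product the two carbons and the two nitrogens share a four-membered ring. The two nitrogens and the methylene carbon share a three-membered ring.

B: What did the forecaster expect for the height of the climb?

A: The forecaster reasoned that both new rings would be costly to close. It reasoned that C6 and C8 would both be short of electrons and that N3 and N5 would both have electrons to spare. The forecaster concluded that neither new bond could be a plain meeting of nucleophile and electrophile. It expected the cost of closing the rings to be paid before any bonding would give something back.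

B: And the place of the saddle point on the path?

A: The forecaster expected it late, since the product should be reached only once both new bonds are developed.

B: Which of the two new bonds did it think would be further along?

A: The forecaster thought that the two nitrogens would start close to each other because of the one-carbon link. It expected that contact to be close to its final length at the saddle point. The forecaster pictured the two carbons as having to swing through a larger angle, and it expected their bond to be the longer one there.

B: Then to the geometry. How does the ring of four reacting atoms look at the top?

A: Take the carbon pair. The optimised saddle point has C8-C6 at 1.64 Å at the transition state, beside C8-C6 at 1.56 Å at the product end of the path. On that distance, the blind forecast of 1.95 Å for C8-C6 at the transition state was 0.31 Å too long.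

B: And the nitrogen pair?

A: There the structure shows N3-N5 at 2.02 Å, beside N3-N5 at 1.56 Å at the product end of the path. The blind forecast of 1.70 Å for N3-N5 at the transition state was 0.32 Å too short.

B: Lengths are one measure. What do the bond orders say?

A: A convention to begin with: charges are IAO charges and bond orders are Wiberg bond orders in the IAO basis, at B3LYP-D3(BJ)/def2-SVP. In these terms C8-C6 has covered 82% of the way to its product bond order at the transition state, and N3-N5 has covered 47% of the way to its product bond order.

B: What of the two bonds that are drawn double in the reactant?

A: In the drawn structures C8-N3 drops to a single bond and N5-C6 drops to a single bond. The saddle point carries a bond order of 1.06 for C8-N3 at the transition state and a bond order of 1.29 for N5-C6.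

B: How far has the pair of new bonds come as a whole?

A: In the calculation the two forming bonds have made 65% of their change in bond order on average. As to where the saddle point lies, the blind forecast that the transition state would be late holds: the saddle point is late.

B: Does the motion over the top involve both new bonds?

A: The mode has a single imaginary frequency of 688i cm-1. Within it C8-C6 makes up 63% of the stretching of the two forming bonds in the imaginary mode, and N3-N5 makes up 37% of the stretching of the two forming bonds in the imaginary mode. Also, the path runs in one stage.

B: That leaves the energies. How are they counted?

A: For all of them, energies are given in electronic energy at ωB97M-V/def2-TZVP//B3LYP-D3(BJ)/def2-SVP in the gas phase, unless something else is named, and a barrier is counted from the minimum at the reactant end of the path. The two ends of the path are separated by a reaction energy of 63.2 kcal/mol in electronic energy between the minima at the two ends of the path at ωB97M-V/def2-TZVP//B3LYP-D3(BJ)/def2-SVP in the gas phase.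

B: And how high is the top?

A: The climb comes out as a barrier in electronic energy above the minimum at the reactant end of the path at ωB97M-V/def2-TZVP//B3LYP-D3(BJ)/def2-SVP in the gas phase that comes to 90.1 kcal/mol. Against that value, the blind forecast of 55.0 kcal/mol for the barrier in electronic energy above the minimum at the reactant end of the path at ωB97M-V/def2-TZVP//B3LYP-D3(BJ)/def2-SVP in the gas phase was 35.1 kcal/mol too low.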